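The bonds to be made and changed in `C/[C:9](C1OCCO1)=[S+:2]\[O-:5].O=C[CH:3]=[CH2:6]>>C[C@@:9]1(C2OCCO2)[S:2][O:5][C@H:3](C=O)[CH2:6]1` go by their labels: C9-C6 and O5-C3 form, and C9-S2 and C6-C3 each drop to a single bond. No bond breaks outright as drawn. One partner, `C/[C:9](=[S+:2]\[O-:5])C1OCCO1`, carries a chain of three atoms: C9, S2 and O5. C9 is double-bonded to S2 and also bears a methyl group and a five-membered dioxolane ring. S2 carries the formal plus charge, and the terminal oxygen O5 carries the formal minus charge. The other partner, acrolein, `[CH2:6]=[CH:3]C=O`, brings the double bond between C6 and C3: C6 is the terminal methylene carbon, and C3 is the carbon bearing the formyl group.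

The drawing fixes the connections. C9 joins the methylene end C6, and O5 joins C3, so the formyl group ends up on the carbon attached to oxygen. The atoms C9, S2, O5, C3 and C6 close a five-membered ring in the product, `C[C@:9]1(C2OCCO2)[CH2:6][C@@H:3](C=O)[O:5][S:2]1`, with sulfur and oxygen adjacent. Both formal charges are gone there: S2 is a neutral sulfur with single bonds to C9 and O5, and O5 is a neutral oxygen with single bonds to S2 and C3. C9 now has four different substituents: the methyl group, the dioxolane ring, S2 and C6. C3 also has four: hydrogen, the formyl group, O5 and C6. The product therefore has two stereocentres, each drawn with a defined configuration. The formyl group and the dioxolane ring are drawn intact on both sides of the arrow.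

Everything happens in one step, with a single saddle point between the complex of the partners and the ring. At that saddle point the reacting atoms form a ring of five atoms, and the arrangement is endo, with acrolein's carbonyl group s-trans to the reacting C6-C3 double bond. The open question is the height of that saddle point.

No structure was relaxed in a solvent: each number there rests on single points at the gas-phase geometries and is set against the gas phase; energies are electronic, at B3LYP-D3(BJ)/def2-SVP, the barrier counted from the complex of the two partners; 0.5 kcal/mol or less counts as about the same. The calculation gives a barrier of 20.1 kcal/mol in the gas phase. With the conductor-like model, acetonitrile lowers the barrier by 2.6 kcal/mol; toluene lowers it by 1.2 kcal/mol. With SMD, acetonitrile lowers the barrier by 3.3 kcal/mol; toluene lowers it by 1.5 kcal/mol. Between the conductor-like model and SMD the barrier differs most for acetonitrile: by 0.7 kcal/mol, SMD's being the lower. The charges are IAO charges. The labelled atoms are C9, S2 and O5 of the chain and C3 and C6 of the double bond of acrolein; at them C9-C6 and O5-C3 form, C9-S2 and C6-C3 drop to single bonds, and S2-O5 is drawn single on both sides. At the transition state the labelled atoms bear 0.43 e less charge, signs aside, than at the reactant end of the path. In every 100 steps computed alike whose labelled atoms bear over 0.10 e less charge, signs aside, at the transition state, acetonitrile in the conductor-like model lowers the barrier in 30, raises it in 35 and leaves it about the same in 35: this step belongs to the 30 with the lower barrier; in SMD acetonitrile lowers this step's barrier. Oxidised sulfur needs a larger basis than def2-SVP. This step's gas-phase barrier is better taken from ωB97M-V/def2-TZVP, which on the same geometries gives 28.1 kcal/mol.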